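Two bonds have to be made in `c1ccc([C:4]#[N+:6][S-:9])cc1.c1coc([CH:8]=[CH2:1])n1>>c1ccc([C:4]2=[N:6][S:9][C@@H:8](c3ncco3)[CH2:1]2)cc1`: C4-C1 and S9-C8. None has to break outright. C1-C8, double on the left, drops to a single bond. C4-N6 is drawn triple on the left and double on the right.

The step drawn here, read from left to right, is a 1,3-dipolar cycloaddition of a nitrile sulfide to an alkene.

Which atoms carry what? On the left, C4 carries the phenyl ring, N6 has a formal positive charge and S9 a formal negative charge. C8 carries the oxazole ring, and C1 is the methylene end of the vinyl group. On the right the formal charges are gone, and C4, N6, S9, C8 and C1 make up a five-membered ring, with C8 as a stereocentre.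

On which structures do the energies rest? The saddle point and the minima on both sides were optimised at B3LYP-D3(BJ)/def2-SVP. Every other level named here is a single point on those structures. The level is B3LYP-D3(BJ)/def2-SVP in the gas phase, the energies are given in electronic energy and a barrier is counted from the separated molecules, unless something else is named.

What does each of the other levels do to the barrier? The names give an order to walk through. Set against B3LYP-D3(BJ)/def2-SVP, B3LYP/def2-SVP//B3LYP-D3(BJ)/def2-SVP raises the barrier, counted from the separated molecules, by 8.6 kcal/mol; both barriers are in electronic energy in the gas phase.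

What of a change in the basis set alone? Set against B3LYP-D3(BJ)/def2-SVP, B3LYP-D3(BJ)/def2-TZVP//B3LYP-D3(BJ)/def2-SVP raises the barrier, counted from the separated molecules, by 2.7 kcal/mol; both barriers are in electronic energy in the gas phase.

What of another functional on that basis set? Set against B3LYP-D3(BJ)/def2-SVP, PBE0-D3(BJ)/def2-TZVP//B3LYP-D3(BJ)/def2-SVP raises the barrier, counted from the separated molecules, by 1.7 kcal/mol; both barriers are in electronic energy in the gas phase.

And the one name left on that basis set? Set against B3LYP-D3(BJ)/def2-SVP, ωB97X-D/def2-TZVP//B3LYP-D3(BJ)/def2-SVP raises the barrier, counted from the separated molecules, by 6.8 kcal/mol; both barriers are in electronic energy in the gas phase.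

How high is the barrier itself at each level? Taking the levels in the order just walked, the step begins with a 2.1 kcal/mol barrier in electronic energy above the separated molecules at B3LYP-D3(BJ)/def2-SVP in the gas phase. Next in line stands a 10.7 kcal/mol barrier in electronic energy above the separated molecules at B3LYP/def2-SVP//B3LYP-D3(BJ)/def2-SVP in the gas phase. The change of basis set brings a 4.8 kcal/mol barrier in electronic energy above the separated molecules at B3LYP-D3(BJ)/def2-TZVP//B3LYP-D3(BJ)/def2-SVP in the gas phase. The calculation then arrives at a 3.8 kcal/mol barrier in electronic energy above the separated molecules at PBE0-D3(BJ)/def2-TZVP//B3LYP-D3(BJ)/def2-SVP in the gas phase. The walk closes with an 8.9 kcal/mol barrier in electronic energy above the separated molecules at ωB97X-D/def2-TZVP//B3LYP-D3(BJ)/def2-SVP in the gas phase.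

What separates the two ends of the drawn reaction, the reactants and the five-membered ring? The order of levels stays as it was. It opens with a reaction energy of -41.4 kcal/mol in electronic energy between the separate, relaxed molecules of the two sides at B3LYP-D3(BJ)/def2-SVP in the gas phase. Behind it stands a reaction energy of -32.7 kcal/mol in electronic energy between the separate, relaxed molecules of the two sides at B3LYP/def2-SVP//B3LYP-D3(BJ)/def2-SVP in the gas phase. The next entry is a reaction energy of -37.9 kcal/mol in electronic energy between the separate, relaxed molecules of the two sides at B3LYP-D3(BJ)/def2-TZVP//B3LYP-D3(BJ)/def2-SVP in the gas phase. Then comes a reaction energy of -49.0 kcal/mol in electronic energy between the separate, relaxed molecules of the two sides at PBE0-D3(BJ)/def2-TZVP//B3LYP-D3(BJ)/def2-SVP in the gas phase. The walk ends on a reaction energy of -46.1 kcal/mol in electronic energy between the separate, relaxed molecules of the two sides at ωB97X-D/def2-TZVP//B3LYP-D3(BJ)/def2-SVP in the gas phase.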